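Question: for the step `C[C:7](C)=[C:4]([CH:6]=[C:9]=O)[CH3:2]>>C[C:7](C)([c:4]1[c:9](=O)[cH:6]1)[CH3:2]`, how high is the barrier, how long are the two forming bonds at the saddle point, and where along the path does the transition state sit?

The forecaster thought on seeing the structures that the step does two jobs in one. The open chain `C[C:7](C)=[C:4]([CH3:2])[CH:6]=[C:9]=O` has to become the ring compound `C[C:7](C)([CH3:2])[c:4]1[cH:6][c:9]1=O`. As drawn, C9-C4 forms and closes a three-membered ring of C4, C6 and C9. The methyl carbon C2 changes its partner: C2-C4 breaks and C7-C2 forms, so that C7 carries three methyl groups in the product.

The forecaster reasoned that a methyl shift between neighbouring carbons joined to such a ring closure would be no smooth process. It pictured the migrating methyl passing through a bridged arrangement over C4 and C7, and it thought that the ketene carbon would have to bend out of line to reach C4. Both demands were expected to cost energy, and the barrier should therefore be very high. The forecaster judged that the small ring would make the product lie above the conjugated starting material. From that it inferred that the transition state should already look like the product, with the ring largely made and the methyl group on its way to C7. For the lengths, the forecaster assumed that a bridging methyl would keep a typical bridging distance from both carbons, and it guessed C7-C2 accordingly. The ring-closing contact C9-C4 was expected to be somewhat shorter than that, since the forecaster thought the cyclic frame would have to be advanced to support the shifted methyl.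

Now the geometry of the saddle point. For the bond that receives the methyl group, the optimised structure has a C7-C2 distance of 2.10 Å at the transition state, set against a C7-C2 distance of 1.54 Å at the product end of the path. The blind forecast of 2.05 Å for C7-C2 at the transition state came out 0.05 Å too short, which counts as a hit. The ring-closing bond comes next, and here the computed structure shows a C9-C4 distance of 1.58 Å, with a C9-C4 distance of 1.44 Å at the product end of the path. On this contact, the blind forecast of 1.95 Å for C9-C4 at the transition state came out 0.37 Å too long. The bond that the methyl group gives up stands at a C2-C4 distance of 1.77 Å, starting from a C2-C4 distance of 1.51 Å at the reactant end of the path. The saddle point carries a single imaginary frequency of 580i cm-1, and in that motion C2-C4 makes up 54% of the stretching of the three forming and breaking bonds in the imaginary mode.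

How far has each bond come? A word on terms: by bond order is meant the Wiberg bond order in the IAO basis, by charge the IAO charge, at B3LYP-D3(BJ)/def2-SVP. For the ring closure, C9-C4 has covered 70% of the way to its product bond order at the transition state. For the arriving methyl, C7-C2 has covered 36% of the way to its product bond order, and for the departing one, C2-C4 has covered 42% of the way to its product bond order. In the comparison of the two forming bonds, at the transition state, C9-C4 is further along than C7-C2. Over the whole set, the three forming and breaking bonds have made 49% of their change in bond order on average at the transition state. Concerning the place of the saddle point on the path, the blind forecast that the transition state would be late does not hold: this is a central transition state.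

The energies remain. By way of convention, what follows is electronic energy at ωB97M-V/def2-TZVP on geometries from B3LYP-D3(BJ)/def2-SVP in the gas phase wherever nothing else is named, with each barrier counted from the minimum at the reactant end of the path. Between the two ends the calculation finds a reaction energy of 19.7 kcal/mol in electronic energy between the minima at the two ends of the path at ωB97M-V/def2-TZVP//B3LYP-D3(BJ)/def2-SVP in the gas phase. A second functional on the same geometries yields a barrier of 83.7 kcal/mol in electronic energy above the minimum at the reactant end of the path at M06-2X/def2-TZVP//B3LYP-D3(BJ)/def2-SVP in the gas phase. The answer to the question on the climb is a barrier of 85.5 kcal/mol in electronic energy above the minimum at the reactant end of the path at ωB97M-V/def2-TZVP//B3LYP-D3(BJ)/def2-SVP in the gas phase. The blind forecast of 58.0 kcal/mol for the barrier in electronic energy above the minimum at the reactant end of the path at ωB97M-V/def2-TZVP//B3LYP-D3(BJ)/def2-SVP in the gas phase came out 27.5 kcal/mol too low.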